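Notes to self, starting from the drawing: `COC(=O)[c:8]1c(=O)o[cH:9][cH:5][cH:3]1.C[C:1](Br)=[CH2:7]>>COC(=O)[C@@:8]12C(=O)O[C@@H:9]([CH:5]=[CH:3]1)[C@:1](C)(Br)[CH2:7]2`. As drawn, from left to right, this step is a Diels-Alder reaction of a 2-pyrone with an alkene. C8 of the pyrone carries the methyl ester and is bonded to the lactone carbonyl carbon, with C3 as its other ring neighbour. C9 carries one hydrogen and is bonded to the ring oxygen, with C5 as its other ring neighbour. C3 and C5 carry one hydrogen each. The pyrone is a six-membered ring of five carbons and one oxygen. Written out with localised bonds, it has double bonds at C8-C3 and C5-C9, joined by the single bond C3-C5. On the alkene, C1 carries a bromine and a methyl group, and C7 is a methylene end with two hydrogens. Two bonds form: C8-C7 and C9-C1. C8-C3 drops to a single bond. C5-C9 drops to a single bond. C7-C1 drops to a single bond. C3-C5 rises to a double bond. New in the product is a bridged bicycle: a six-membered all-carbon ring, spanned by the lactone bridge. C8 now bears the ester, the lactone carbonyl carbon, C3 and C7. C9 now bears its hydrogen, the ring oxygen, C5 and C1. C1 is a quaternary carbon with bromine, methyl, C7 and C9 on it, and C7 is a methylene linking C8 and C1. The two barriers told here count from the separated molecules; in this class two molecules meet at the saddle point; all at B3LYP-D3(BJ)/def2-SVP, geometries and harmonic frequencies too, as ideal gases at 298.15 K and 1 atm each. To reach a free energy of activation the electronic barrier is corrected for zero-point energy, for thermal enthalpy and, through minus the temperature times its change, for entropy. +15.5 kcal/mol: that is the correction of this step, whose barrier is 18.6 kcal/mol in electronic energy and 34.1 kcal/mol in free energy. Taken alone the entropy term amounts to +14.9 kcal/mol; joining two freely moving molecules into one unit at the saddle point trades translation and rotation for vibration. 180 steps counted for the class: a median correction of +15.5 kcal/mol, four in five between +14.8 kcal/mol and +16.3 kcal/mol; this step's correction lies inside that range. On a further step of the class add 15.5 kcal/mol to the electronic barrier and keep a margin of 0.8 kcal/mol: that held in at least four of five counted steps. Here: 18.6 kcal/mol plus 15.5 kcal/mol makes 34.1 kcal/mol, against 34.1 kcal/mol computed: 0.0 kcal/mol apart, inside the margin.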